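The reactant `[H]/[N:9]=[C:2](/N)C[C:1](=O)[O:7]N` is an open chain. The carbonyl carbon C1 carries a doubly bonded oxygen, the ester oxygen O7 and a methylene group. O7 in turn bears an amino group. The methylene group links C1 to C2, the carbon of an amidine unit, which holds an amino group and the doubly bonded nitrogen N9 with its single hydrogen. In the product `N[O:7][NH:9][C@@:2]1(N)C[C:1]1=O` a three-membered carbon ring contains C1, C2 and the methylene carbon, and the carbonyl group is kept on C1. The labelled equation is `[H]/[N:9]=[C:2](/N)C[C:1](=O)[O:7]N>>N[O:7][NH:9][C@@:2]1(N)C[C:1]1=O`. C1-C2 forms and closes the ring. O7-N9 forms as well. C1-O7 breaks, so the aminooxy group leaves the carbonyl carbon and ends on nitrogen. C2-N9 drops to a single bond. The reacting atoms C1, C2, N9 and O7 make up a ring of four atoms at the transition state.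

From the structures alone, the forecaster reasoned that C1 and C2 are both electrophilic carbons. It reasoned that a bond between two centres of like polarity should be hard to make. The forecaster thought that N9 would have to attack an oxygen that is a poor electrophile. The product ring was expected to be high in energy, so the forecaster expected a very high barrier and a late transition state. For the sequence, the forecaster pictured N9 reaching O7 and displacing C1 while C1 and C2 would still be apart. It reasoned that C1 could swing toward C2 only once the acyl fragment was freed. The forecaster concluded that C1-O7 would change before C1-C2, and that the path would run in two stages, oxygen transfer and then cyclisation.

Two conventions are needed for following the path. For the energies, barriers are counted from the minimum at the reactant end of the path; unless something else is named they are given in electronic energy, in the gas phase, at B3LYP-D3(BJ)/def2-SVP. For the bonds, by bond order is meant the Wiberg bond order in the IAO basis, by charge the IAO charge.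

The place to look on the reactant side of the path is the four-atom ring, with the ester bond at C1 and the two contacts that are to become bonds. In the calculation, at 24% of the stretch of the path in which the bonds change the electronic energy at B3LYP-D3(BJ)/def2-SVP in the gas phase is 77.5 kcal/mol above the minimum at the reactant end of the path, with C1-C2 at 2.03 Å (bond order 0.10), O7-N9 at 2.21 Å (0.03), C1-O7 at 1.70 Å (0.72).

What to look at next is the top of the profile. The climb comes out as a barrier of 119.2 kcal/mol in electronic energy above the minimum at the reactant end of the path at B3LYP-D3(BJ)/def2-SVP in the gas phase. A single-point energy on the same geometries yields a barrier of 125.8 kcal/mol in electronic energy above the minimum at the reactant end of the path at ωB97M-V/def2-TZVP//B3LYP-D3(BJ)/def2-SVP in the gas phase. On the height of the climb, the blind forecast of 55.0 kcal/mol for the barrier in electronic energy above the minimum at the reactant end of the path at B3LYP-D3(BJ)/def2-SVP in the gas phase was 64.2 kcal/mol too low.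

Where on the path does this summit stand? The computed profile shows that the transition state lies at 60% of the stretch of the path in which the bonds change. The blind forecast that the transition state would be late holds: judged by how far the bond changes have come, the transition state is late.

How do the ester bond and the ring-closing bond compare at the summit? There, C1-O7 and C1-C2 are about equally far along at the transition state. The sequence of these two bonds: the blind forecast that C1-O7 would change before C1-C2 along the path stays open: the calculation does not settle it.

Beyond the summit the same three distances are worth reading again, now on the product side. On that side, at 74% of the stretch of the path in which the bonds change the electronic energy at B3LYP-D3(BJ)/def2-SVP in the gas phase is 114.6 kcal/mol above the minimum at the reactant end of the path, with C1-C2 at 1.53 Å (bond order 0.81), O7-N9 at 1.74 Å (0.74), C1-O7 at 2.06 Å (0.19).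

There remains the question of how the bond changes are spread over the path. As to its shape, the blind forecast that the path would run in two stages does not hold: along the path the bonds change in one stage.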